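How close can a forecast made from the structures alone come to the calculated barrier and transition state of this step?

Let us begin with what the forecaster had in front of it. The forecaster could see the structures, the bonds that change, the level and the medium, but it could see no number of the calculation. The step as drawn is `C[CH:1](C)[S:6][S@:3](c1cccc(Cl)c1)=[O:5]>>C[C:1](C)=[S:6].Clc1cccc([S:3][OH:5])c1`. As drawn, from left to right, this step is a syn elimination of a thiosulfinate over five centres, giving a thiocarbonyl compound and a sulfenic acid.

Read the left side atom by atom. C1 carries H1 and two methyl groups, and it is bonded to S6. S6 is bonded to S3, and S3 carries O5 and the chlorophenyl ring. On the right side, the former H1 sits on O5. H1-O5 forms; H1-C1 and S6-S3 break. C1-S6 rises to a double bond, and S3-O5 drops to a single bond. The reacting atoms C1, S6, S3, O5 and H1 form a ring of five atoms at the transition state.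

Now follow the forecaster's reasoning about the height of the barrier. The forecaster reasoned that the sulfur-sulfur bond should be weak and long and so cost little to stretch. It also thought that the carbon-hydrogen bond should be relatively weak, with two methyl groups and a sulfur on that carbon. The forecaster argued that the alkyl groups should stabilize the developing thiocarbonyl group. Against this, a carbon-sulfur double bond was thought to be a poor pi bond, which would limit the driving force. The hydrogen would also have to cross a fairly long loop of five atoms, where the geometry for a linear transfer would be imperfect. The chlorine on the aryl ring was expected to give slight help. The forecaster concluded that these effects would balance out to one definite barrier.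

The forecaster then turned to the transition state and expected a fairly synchronous transfer. It pictured the carbon-hydrogen bond stretched appreciably and the oxygen-hydrogen bond substantially formed, with the sulfur-sulfur bond partly broken. The forecaster reasoned that the hydrogen should sit between carbon and oxygen, slightly closer to oxygen. The forecaster concluded that the transition state should be central.

We can now open the calculation, taking the climb in energy next, and here the level is ωB97M-V/def2-TZVP//B3LYP-D3(BJ)/def2-SVP in the gas phase, energies are told in electronic energy with zero-point energy and a barrier is measured from the reactant at its lowest located minimum, save where something else is named. The calculation gives a barrier of 26.1 kcal/mol in electronic energy with zero-point energy above the reactant at its lowest located minimum at ωB97M-V/def2-TZVP//B3LYP-D3(BJ)/def2-SVP in the gas phase. The blind forecast of 27.0 kcal/mol for the barrier in electronic energy with zero-point energy above the reactant at its lowest located minimum at ωB97M-V/def2-TZVP//B3LYP-D3(BJ)/def2-SVP in the gas phase lies 0.9 kcal/mol over the calculated value and counts as a hit. Beside the climb stands a 13.6 kcal/mol reaction energy in electronic energy with zero-point energy between the separate, relaxed molecules of the two sides at ωB97M-V/def2-TZVP//B3LYP-D3(BJ)/def2-SVP in the gas phase.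

Next, take the distances around the travelling hydrogen one at a time. The carbon end of the transfer starts from an H1-C1 distance of 1.10 Å at the reactant end of the path. The optimised structure then has an H1-C1 distance of 1.35 Å at the transition state. The forecast of 1.38 Å for H1-C1 is 0.03 Å longer than the calculated value and counts as a hit. On the receiving end, the path finishes with an H1-O5 distance of 0.99 Å at the product end of the path. Back at the saddle point, the structure has an H1-O5 distance of 1.25 Å at the transition state. As to this oxygen contact, the forecast of 1.22 Å for H1-O5 is 0.03 Å shorter than the calculated value and counts as a hit. The sulfur-sulfur bond runs from an S6-S3 distance of 2.20 Å at the reactant end of the path to an S6-S3 distance of 2.63 Å at the transition state.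

Distances need a companion measure, and charges are IAO charges and bond orders are Wiberg bond orders in the IAO basis, at B3LYP-D3(BJ)/def2-SVP. At the saddle point the hydrogen shares an H1-O5 bond order of 0.43 at the transition state and an H1-C1 bond order of 0.44. The other three bonds show an S6-S3 bond order of 0.37, a C1-S6 bond order of 1.34 and an S3-O5 bond order of 1.11. The bond order of H1-C1 at the transition state, 0.44, is larger than that of S6-S3, 0.37.

The charges on the ring atoms are worth reading in pairs. The sulfinyl sulfur opens as S3 with a charge of 0.97 e at the reactant end of the path and then appears as S3 with a charge of 0.71 e at the transition state. Its oxygen opens as O5 with a charge of -0.81 e at the reactant end of the path and then appears as O5 with a charge of -0.65 e at the transition state. The travelling hydrogen opens as H1 with a charge of 0.15 e at the reactant end of the path and then appears as H1 with a charge of 0.24 e at the transition state.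

That leaves the look of the path as a whole. Along the path the bonds change in one stage. At the transition state, H1-O5, H1-C1 and S6-S3 are about equally far along, and the calculation puts a synchronicity of 0.99 at the transition state on record. H1-O5 stands at 54% of its change in bond order at the transition state, while H1-C1 stands at 52% of its change in bond order. S6-S3 stands at 52% of its change in bond order, and the three forming and breaking bonds have made 53% of their change in bond order on average. The blind forecast that the transition state would be central holds: this is a central transition state.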